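What is the barrier of this step in two kinds of calculation on one set of geometries, does the step go with its class, and what is to be allowed for on a next step of that class?

In `[H]/N=[CH:1]\[C:3](C)(C)[NH:5][NH:9]N>>C[C:3](C)=[NH:5].[H]/N=[CH:1]\[NH:9]N`, C3 carries two methyl groups and stands between two reacting neighbours, the imine carbon C1 and the nitrogen N5. In this step, as in every member of its class, a carbon-nitrogen bond forms, a carbon-carbon bond breaks, a nitrogen-nitrogen bond breaks and a carbon-nitrogen single bond becomes a double bond; the members are steps that start from one molecule, all from a public data set and recomputed here. In the steps of one class the same bonds change and the same ones share an atom; the members have at most 9 non-hydrogen atoms.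

The reactant is one open chain: an imine end, in which C1 bears a hydrogen and a double bond to a nitrogen with its own hydrogen, then the quaternary carbon C3, then a run of three nitrogens. In that run N5 and N9 each bear one hydrogen, and N9 carries the terminal amino group. The new carbon-nitrogen bond is N9-C1, between the middle nitrogen of the run and the imine carbon. C3-C1 breaks and N5-N9 breaks, and the chain splits into two molecules. At the saddle point the reacting atoms C1, C3, N5 and N9 form a ring of four atoms. C3-N5 rises to a double bond, giving an imine in which C3 bears the two methyl groups and N5 its hydrogen. In the other product C1 bears N9 in the place of C3.

On geometries from B3LYP-D3(BJ)/def2-SVP throughout: electronic energies in the gas phase, with barriers from the minimum at the reactant end of the path. From B3LYP/def2-SVP to B3LYP-D3(BJ)/def2-SVP this step's barrier goes from 63.9 kcal/mol to 63.6 kcal/mol: by -0.3 kcal/mol. Of its class 57 steps are computed alike: for them that move has a median of -0.7 kcal/mol, and eight of ten lie between -1.4 kcal/mol and -0.1 kcal/mol: this step lies inside that span. Take the barrier at B3LYP/def2-SVP of a next step computed alike and add the median of its class; the barrier at B3LYP-D3(BJ)/def2-SVP should lie within 0.7 kcal/mol of that: of the steps counted, eight of ten or more bear that out. Left as it stands, this step's 63.9 kcal/mol at B3LYP/def2-SVP lies 0.3 kcal/mol from its barrier at B3LYP-D3(BJ)/def2-SVP; with the median added the sum reads 63.2 kcal/mol and misses by 0.4 kcal/mol: within the allowance; on this step the median added makes the miss larger, not smaller. The 57 steps counted include this step.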